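The step as drawn is `Fc1ccc(/[N:8]=[CH:5]/c2cccc(F)c2C(F)(F)F)cc1.O=[C:4]([C@H]1CCC[N:10]1[C:1]1=[CH:6]CCCC1)[OH:9]>>O=[C:4]([C@H]1CCC/[N+:10]1=[C:1]1\CCCC[C@H:6]1[C@@H:5](c1cccc(F)c1C(F)(F)F)[NH:8]c1ccc(F)cc1)[O-:9]`. This is an addition of a proline enamine to an imine. C5, the imine carbon, bears an aryl ring with a trifluoromethyl group on the ring position next to the point of attachment and a fluorine beside that group. N8, the imine nitrogen, bears a para-fluorophenyl group. C6 is the hydrogen-bearing end of the enamine double bond, and C1, the other end, carries N10, the ring nitrogen of the proline unit. On the carbon next to N10 stands the carboxylic acid group, with C4 as its carbon and O9 as the oxygen that holds H9. The numbers come from OrbMol v2, a neural network potential.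

Read off the drawing, C5-C6 forms, N8-H9 forms and H9-O9 breaks. C1-C6 drops to a single bond, N10-C1 rises to a double bond and N8-C5 drops to a single bond. The product carries a positive formal charge on N10 and a negative one on O9.

How long are the three reacting bonds at the saddle point? On the carboxylic acid the calculation has H9-O9 at 0.97 Å at the reactant end of the path. The three reacting atom pairs appear as 2.32 Å for C5-C6 and 1.04 Å for N8-H9 and 1.69 Å for H9-O9 at the transition state. The two new bonds stand at C5-C6 at 1.59 Å at the product end of the path and N8-H9 at 1.02 Å.

What do the bond orders say about the same structure? Here, GFN2-xTB supplied the Wiberg bond orders. The three drawn changes carry a bond order of 0.28 for C5-C6 at the transition state, a bond order of 0.81 for N8-H9 and a bond order of 0.08 for H9-O9. Around the enamine unit the optimised structure has a bond order of 1.42 for C1-C6 and a bond order of 1.33 for N10-C1. At the imine it has a bond order of 1.40 for N8-C5, and at the carboxyl group a bond order of 1.42 for O9-C4.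

How high is the barrier, and what is the energy of the whole step? For these questions, barriers start at the separated molecules and are given as gas-phase electronic energy, unless said otherwise. The calculation gives a barrier of 4.6 kcal/mol. Only one starting conformer was followed. For the whole step it has a reaction energy of -10.3 kcal/mol between the separate, relaxed molecules of the two sides. One correction fitted to DFT is in the numbers, the saddle point lowered by three tenths of a kcal/mol. The potential stands in for ωB97M-V/def2-TZVPD.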